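Start with what sits on the reacting atoms in `CC[S+:6]([CH2:9][CH3:7])[CH-:4]c1ccc(C#N)cc1>>[CH2:7]=[CH2:9].CC[S:6][CH2:4]c1ccc(C#N)cc1`. What does the sulfur carry? S6 bears a formal positive charge and three bonds to carbon: one to an ethyl group, one to C9 of a second ethyl group, and one to C4. And C4? You see a formal negative charge on it, one hydrogen, and a benzene ring with a cyano group para to C4. In the second ethyl group, C9 is the methylene carbon on S6, and C7 is the methyl carbon, with H7 among its three hydrogens.

The step drawn here, read from left to right, is an alpha',beta elimination of a free sulfonium ylide over five centres, the ylide carbon taking the beta hydrogen, giving an alkene and a sulfide.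

Which bonds change? The H7-C7 bond breaks, the H7-C4 bond forms, and the C9-S6 bond breaks. What is new in the products? C7-C9 rises to a double bond in ethene, `C=C`, a molecule of its own. The other product is the sulfide `CC[S:6][CH2:4]c1ccc(C#N)cc1`, where C4 now bears two hydrogens and a neutral S6 holds two bonds to carbon.

Barriers from the reactant at its lowest located minimum, in electronic energy, in the gas phase, on geometries optimised at B3LYP-D3(BJ)/def2-SVP. Between M06-2X/def2-TZVP and ωB97M-V/def2-TZVP this step's barrier moves by +1.1 kcal/mol: from 24.3 kcal/mol to 25.4 kcal/mol. In its class 62 steps are computed alike, median move +1.0 kcal/mol; eight of ten moves range from +0.7 kcal/mol to +1.2 kcal/mol: this step lies inside that span. For a next step of this class computed alike, add the class's median to its barrier at M06-2X/def2-TZVP and allow 0.3 kcal/mol either way for the barrier at ωB97M-V/def2-TZVP: in eight of ten cases or more a counted step stayed within the allowance. By themselves this step's two barriers differ by 1.1 kcal/mol; the sum with the median, 25.3 kcal/mol, is 0.1 kcal/mol off, within the allowance. This step does not belong to the 62 steps counted.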